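Look at the reaction as drawn, and keep your eye on what sits at the reacting atoms: `c1coc([CH:1]=[CH2:6])c1.C[C:7](=[O:5])[O:3][OH:4]>>c1coc([C@@H:1]2[CH2:6][O:4]2)c1.C[C:7]([OH:5])=[O:3]`. What sits on C1? One hydrogen and a furan ring, joined through the ring carbon that stands next to the ring oxygen. What sits on C6? Two hydrogens: C6 is the methylene end of a vinyl group, and its only carbon neighbour is C1. You can read the alkene `[CH2:6]=[CH:1]c1ccco1` as a furan carrying that vinyl group, with the double bond between C1 and C6. The furan ring stands on C1 alone.

Now the other partner. The peracid `C[C:7](=[O:5])[O:3][OH:4]` is peracetic acid. C7 carries a methyl group, a double bond to O5 and a single bond to O3. O3 is bonded to O4, and O4 carries H4, so a chain runs from C7 through two oxygens to a hydrogen. On the right of the arrow you find `c1coc([C@@H]2CO2)c1` and `CC(=O)O`.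

As drawn, from left to right, this step is an epoxidation of an alkene by a peracid (the Prilezhaev reaction).

So what has to change between the two sides? Follow O4. On the left it is bonded to O3 and to H4; on the right it is bonded to C1 and to C6. The new ring in the product is a three-membered epoxide. That ring holds C1, C6 and O4, and the furan ring still stands on C1, while C6 keeps its two hydrogens.

And where does H4 go? It moves from O4 to O5, the oxygen that carried the double bond to C7 on the left. Three bonds form in all: C6-O4, C1-O4 and H4-O5. Two bonds break: O4-O3 and O4-H4.

Three further bonds change their order. C6-C1 drops to a single bond. O3-C7 rises to a double bond, and C7-O5 drops to a single bond. Which oxygen of the acid is the carbonyl oxygen, then? On the right it is O3, and O5 carries the former H4. The methyl group stays on C7 throughout. All of these changes belong to the same step.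

Counted from the complex of the two partners, the energies are electronic, at B3LYP-D3(BJ)/def2-SVP in the gas phase; how far a bond has come is measured by the share made of its change in Wiberg bond order from end to end of the path. The step has a barrier of 18.9 kcal/mol and a reaction energy of -49.2 kcal/mol. At the saddle point C6-O4 measures 1.94 Å (bond order 0.39), C1-O4 measures 2.38 Å (bond order 0.16), H4-O5 measures 1.68 Å (bond order 0.13), O4-H4 measures 1.00 Å (bond order 0.73) and O4-O3 measures 1.82 Å (bond order 0.52). The 120 steps of its class, computed alike, have a median of 28% for how far the several forming and breaking bonds have come at the saddle point, and eight of ten lie between 23% and 32%; here it is 24% on the mean: this step lies at the lower edge of that span, within a point of its end. Up to a reaction energy of -52.6 kcal/mol, their median, these steps make up the more downhill half, with saddle points at a median of 27%; the other half at 29%: in this class the bonds have come less far at the saddle points of the more downhill steps; this step is of the less downhill half. Three classes, computed alike and ordered by their median reaction energies, each with that median and, behind it, the median of how far the bonds have come at its saddle points: this step's own class, 120 steps: -52.6 kcal/mol, 28%; 36 steps of the kind a transfer of two hydrogens from an amine borane to an imine: -19.1 kcal/mol, 38%; 152 steps of the kind a [1,5]-sigmatropic shift of a silyl group around a cyclopentadiene ring: +1.4 kcal/mol, 51%. Eight of ten or more of the steps of this step's class keep within 5 points of its median; allow for as much on a next step of the class; less far the more downhill that next step is.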